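In `O=[C:6]1[CH2:1][CH2:9][N:3]1c1ccncc1>>O=[C:6]=[N:3]c1ccncc1.[CH2:1]=[CH2:9]`, C1-C6 breaks and C9-N3 breaks, while C1-C9 rises to a double bond and N3-C6 rises to a double bond. As drawn, from left to right, this step is a [2+2] cycloreversion of a beta-lactam to an alkene and an isocyanate. The left side holds one molecule, `O=[C:6]1[CH2:1][CH2:9][N:3]1c1ccncc1`, a four-membered lactam ring whose nitrogen carries a pyridine ring. The lactam ring runs from the carbonyl carbon C6 to the methylene carbon C1, on to the methylene carbon C9, then to the nitrogen N3 and back to C6. The right side holds two molecules. One is the isocyanate `O=[C:6]=[N:3]c1ccncc1`, in which C6 stands between N3 and its oxygen, with a double bond to each. The other is ethylene, `[CH2:1]=[CH2:9]`, built from C1 and C9 alone. Every pair of atoms joined by a new double bond on the product side is already joined by a single bond in the lactam ring. The two bonds that break lie on opposite edges of that ring, so it divides into two fragments of two ring atoms each. C1 and C9 each carry two hydrogens and no substituent. C6 carries the carbonyl oxygen. N3 carries the pyridine ring through the carbon para to the pyridine nitrogen. In this class one molecule becomes two; a single level serves throughout, B3LYP-D3(BJ)/def2-SVP in the gas phase, for geometries and harmonic frequencies too; the two reaction energies told here are taken between the separate, relaxed molecules of the two sides, as the product side's energy less the reactant side's; free energies are for ideal gases at 298.15 K, each species at 1 atm. A correction of -16.4 kcal/mol leads from this step's reaction energy of 21.9 kcal/mol in electronic energy to 5.5 kcal/mol in free energy. One molecule ends as two, so vibration has turned into free motion: the entropy term alone comes to -13.3 kcal/mol; beside the entropy term stands -3.1 kcal/mol of zero-point energy and thermal enthalpy. Over all 8,144 computed steps in which one molecule becomes two, whatever their class, none larger than 24 non-hydrogen atoms, around a median of -15.1 kcal/mol, four in five of the corrections lie from -17.1 kcal/mol to -13.3 kcal/mol; without a class to go by, the estimate is the electronic reaction energy less 15.1 kcal/mol, give or take 2.0 kcal/mol. The margin is too narrow for some kinds of splitting, though, which take off about 18 kcal/mol. -16.8 kcal/mol is the median correction of 46 counted steps of this one class; four in five of them lie from -17.9 kcal/mol to -16.2 kcal/mol; the step told here stands inside that range. Knowing the class sharpens the estimate: take 16.8 kcal/mol off the electronic reaction energy of a further step to reach the one in free energy, margin 1.1 kcal/mol, as far as that range reaches from the median; it is the correction's spread that the margin measures: how accurate the reaction energy is at this level is another matter. For this step the coarser estimate is 6.8 kcal/mol, the computed value 5.5 kcal/mol: 1.3 kcal/mol away, inside the coarser rule's margin of 2.0 kcal/mol. Worked with the class's median, 21.9 kcal/mol less 16.8 kcal/mol comes to 5.1 kcal/mol, 0.4 kcal/mol from the computed 5.5 kcal/mol, inside the class's margin of 1.1 kcal/mol; here the class's rule comes nearer.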